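Two reactions are drawn here, both starting from the same nitrile ylide `C#[N+][CH2-]`. The cyclopropyl member is `[CH:4]#[N+:6][CH2-:3].C1CC[C:2](C2CC2)=[CH:5]C1>>C1CC[C@:2]2(C3CC3)[CH:4]=[N:6][CH2:3][C@@H:5]2C1`, and the trifluoromethyl member is `[CH:4]#[N+:6][CH2-:3].FC(F)(F)[C:2]1=[CH:5]CCCC1>>FC(F)(F)[C@:2]12CCCC[C@H:5]1[CH2:3][N:6]=[CH:4]2`. In each, the ring alkene carries its group on C2, while C5 bears a hydrogen. Two bonds form, C4-C2 and C3-C5. The group that varies sits on C2, an atom that gains a bond.

What should that one change do? The forecaster reasoned that the ylide would push electron density into the empty orbital of the alkene. It reasoned that the trifluoromethyl group would pull density out of the double bond and make that alkene the better partner. The forecaster thought the cyclopropyl ring would donate into the double bond and make its alkene a poorer partner. The forecaster expected the trifluoromethyl member to have the lower barrier, and it guessed the size of the gap as well.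

What follows is electronic energy at ωB97M-V/def2-TZVP on geometries from B3LYP-D3(BJ)/def2-SVP in the gas phase, with each barrier counted from the separated molecules, wherever nothing else is named. The blind forecast that the trifluoromethyl member would have the lower barrier holds: the barrier in electronic energy above the separated molecules at ωB97M-V/def2-TZVP//B3LYP-D3(BJ)/def2-SVP in the gas phase for the cyclopropyl member, 12.1 kcal/mol, is higher than that for the trifluoromethyl member, 8.6 kcal/mol. As for the size of the gap, the blind forecast of 3.0 kcal/mol for the gap by which the trifluoromethyl member would lie below the other, both barriers taken in electronic energy above the separated molecules at ωB97M-V/def2-TZVP//B3LYP-D3(BJ)/def2-SVP in the gas phase, came out 0.5 kcal/mol too small, which counts as a hit. From one member to the other, the barrier in electronic energy above the separated molecules at ωB97M-V/def2-TZVP//B3LYP-D3(BJ)/def2-SVP in the gas phase of the cyclopropyl member lies 3.5 kcal/mol above that of the trifluoromethyl member.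

What do the two new bonds look like at the saddle point? By bond order is meant the Wiberg bond order in the IAO basis, by charge the IAO charge, at B3LYP-D3(BJ)/def2-SVP. The group stands on C2. The bond to look at is C4-C2, with C3-C5 beside it. C4-C2 at the transition state of the trifluoromethyl member, 2.36 Å, is shorter than C3-C5, 2.45 Å. In the cyclopropyl member, C3-C5 at the transition state of the cyclopropyl member, 2.44 Å, is longer than C4-C2, 2.35 Å. The two members are about the same in the C4-C2 distance, the C3-C5 distance, the charge on C4 and the charge on C3, all at the transition state.

How evenly do the two bonds change? C3-C5 and C4-C2 are about equally far along at the transition state of the trifluoromethyl member, and at the transition state of the cyclopropyl member, C3-C5 and C4-C2 are about equally far along. As for the position on the path, the transition state is early in both members.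

What charge sits on the two ring carbons of the double bond? The charge on C2 at the transition state of the trifluoromethyl member, -0.06 e, is more negative than that at the transition state of the cyclopropyl member, 0.01 e. At the other ring carbon, the trifluoromethyl member shows C5 with a charge of -0.17 e at the transition state of the trifluoromethyl member, and the cyclopropyl member shows C5 with a charge of -0.19 e at the transition state of the cyclopropyl member.

Where does each step end? The cyclopropyl member comes to a reaction energy of -72.8 kcal/mol in electronic energy between the separate, relaxed molecules of the two sides at ωB97M-V/def2-TZVP//B3LYP-D3(BJ)/def2-SVP in the gas phase for the cyclopropyl member. The trifluoromethyl member comes to a reaction energy of -73.8 kcal/mol in electronic energy between the separate, relaxed molecules of the two sides at ωB97M-V/def2-TZVP//B3LYP-D3(BJ)/def2-SVP in the gas phase for the trifluoromethyl member.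

One last pair of barriers remains. The barrier in electronic energy above the separated molecules at B3LYP-D3(BJ)/def2-SVP in the gas phase for the trifluoromethyl member, 5.6 kcal/mol, is lower than that for the cyclopropyl member, 9.2 kcal/mol.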